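`C[C@H:1]1[CH:9]=[C:5](c2ccncc2)[O:2]1`

C1 carries a methyl group and one hydrogen, and it is the stereocentre of the molecule as drawn. C5 carries the pyridine ring, attached through the ring carbon opposite the ring nitrogen. C9, between them, carries one hydrogen and no other group. With labels, the reactant is `C[C@H:1]1[CH:9]=[C:5](c2ccncc2)[O:2]1`.

Apart from the pyridine, the molecule has one ring: a four-membered ring of three carbons and one oxygen, with one double bond in it. Going round it, C1 is joined to C9, C9 is joined to C5 by the double bond, C5 is joined to O2, and O2 closes back onto C1. O2 therefore links the stereocentre to the carbon bearing the pyridine ring, and C5 has no hydrogen on it.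

The whole step, as drawn, is `C[C@H:1]1[CH:9]=[C:5](c2ccncc2)[O:2]1>>C/[CH:1]=[CH:9]/[C:5](c1ccncc1)=[O:2]`. O2-C1 breaks, and the ring opens there. In the same step O2-C5 rises to a double bond, C9-C1 rises to a double bond, and C5-C9 drops to a single bond. No atom enters or leaves, so reactant and product are isomers.

The product is the open-chain ketone `C/[CH:1]=[CH:9]/[C:5](=[O:2])c1ccncc1`. The methyl group stays on C1, which now sits at one end of the new carbon-carbon double bond, and the stereocentre is gone. The pyridine ring stays on C5, which is now the carbonyl carbon, with O2 as the carbonyl oxygen. C9 keeps its hydrogen and links the double bond to the carbonyl carbon. The chain runs from the methyl group through C1, C9 and C5 to the pyridine ring, and the new double bond is drawn with the methyl group and C5 on opposite sides.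

54 reactions that we have computed ourselves make up a card of this reaction's class: each, as drawn, a four-electron ring opening of a 2H-oxete, each with a path that joins its two ends; all of them are computed here along the path that forms the new stereogenic double bond in the (E) form, start from a 2H-oxete with two groups, one of them a methyl group, and have 10 to 16 non-hydrogen atoms in all. Energies are electronic energies at ωB97M-V/def2-TZVP//B3LYP-D3(BJ)/def2-SVP in the gas phase; a barrier counts from the minimum at the reactant end of the path. On the card the middle eight tenths of the barriers run from 18.9 kcal/mol to 26.8 kcal/mol, around a median of 24.9 kcal/mol. The card's test on itself: each member is left out in turn and given the median of the others; the mean absolute error is 2.8 kcal/mol, and 56% of the estimates lie within two kcal/mol. Made without this reaction, the estimate is 24.9 kcal/mol. The calculation gives a barrier of 25.8 kcal/mol. That lies inside the span of the card's middle eight tenths. The estimate came out 0.9 kcal/mol too low, a miss smaller than the card's mean error of 2.8 kcal/mol. At the saddle point, O2-C1: between 1.96 Å and 2.07 Å in eight of ten of the card's reactions, 1.98 Å by the card's estimate, 1.97 Å in the calculation. By how far its bonds have changed, this is a central transition state.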